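A: Start at the reactant end of the path, with every bond as drawn: `COC(=O)[C@@]1(Cl)C[C@@H:6]2[C:9](=O)[O:1][C@H:2]1[CH:3]=[CH:5]2>>O=[C:9]=[O:1].COC(=O)[C@@]1(Cl)C[CH:6]=[CH:5][CH:3]=[CH:2]1`

B: What is linked to what in that bicycle?

A: C2 and C6 are the bridgeheads, each carrying one hydrogen. One bridge is C3 and C5, joined by the drawn double bond. A second runs from O1 on C2 to C9 on C6, and C9 also carries the carbonyl oxygen. The third is a methylene next to C6 and, next to C2, the carbon with the chlorine and the ester group.

B: Which bonds have to change?

A: Two bonds break, C6-C9 and C2-O1, and O1 and C9 go off as carbon dioxide. O1-C9 rises to a double bond. In the remaining ring, C6-C5 and C3-C2 rise to double bonds, and C5-C3 drops to a single bond.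

B: Does the carbon with the chlorine take part?

A: As drawn, its chlorine and its ester group stay on it on both sides of the arrow. As drawn, from left to right, this step is a retro-Diels-Alder loss of carbon dioxide from the bicyclic adduct of a 2-pyrone and an alkene.

B: We need a measure for the two breaking bonds and a scale for the energy.

A: By bond order is meant the Wiberg bond order in the IAO basis. What follows is electronic energy at B3LYP-D3(BJ)/def2-SVP in the gas phase, with each barrier counted from the minimum at the reactant end of the path, wherever nothing else is named.

B: Which atoms do we watch on the way up?

A: C6, C9, C2 and O1, the ends of the two breaking bonds. Take C6-C9 and C2-O1 here: at 50% of the stretch of the path in which the bonds change, the electronic energy at B3LYP-D3(BJ)/def2-SVP in the gas phase is 34.2 kcal/mol above the minimum at the reactant end of the path, with C6-C9 at 1.79 Å (bond order 0.59), C2-O1 at 2.13 Å (0.31).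

B: Where does the transition state lie?

A: The transition state is reached at 51% of the stretch of the path in which the bonds change. Judged by how far the bond changes have come at the transition state, 54% on average (under 40% early, over 60% late), the transition state is central; the per cent of the stretch says where it lies on the way, which is another measure.

B: How high is it?

A: For the step as a whole, the calculation finds a barrier of 34.3 kcal/mol above the minimum at the reactant end of the path, in electronic energy at B3LYP-D3(BJ)/def2-SVP in the gas phase. Beside it stands a barrier of 41.6 kcal/mol above the minimum at the reactant end of the path, in electronic energy at ωB97M-V/def2-TZVP//B3LYP-D3(BJ)/def2-SVP in the gas phase.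

B: Do C6-C9 and C2-O1 break together, or one after the other?

A: Along the path C6-C9 lags behind C2-O1. C2-O1 has made half of its change by 39% of the stretch of the path in which the bonds change, and C6-C9 has made half of its change by 58% of that stretch.

B: And what do the two bonds look like past the transition state?

A: Look again at C6-C9 and C2-O1: at 97% of the stretch of the path in which the bonds change, the electronic energy at B3LYP-D3(BJ)/def2-SVP in the gas phase is 13.3 kcal/mol above the minimum at the reactant end of the path, with C6-C9 at 2.38 Å (bond order 0.08), C2-O1 at 2.41 Å (0.03). The point at 97% of that stretch is not the path's end: its energy stands 25.3 kcal/mol above the minimum at the product end of the path. The calculation gives a reaction energy that comes to -12.0 kcal/mol between the minima at the two ends of the path, in electronic energy at B3LYP-D3(BJ)/def2-SVP in the gas phase.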